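What do the drawn structures alone tell us? In the reactant `C=N/[N+:3](C)=[C-:7]\[CH2:4][CH:2](C)O` the carbon C7 carries a formal negative charge and is drawn with a double bond to N3, which carries the formal positive charge, a methyl group and a further nitrogen that ends in a methylene group. On its other side C7 is bonded to the methylene carbon C4. That carbon is bonded in turn to C2, and C2 bears a methyl group and a hydroxyl group. In the product `C=N[N:3](C)[C:7](=[CH2:4])[CH:2](C)O` both formal charges are gone and C2, with its methyl and hydroxyl groups, sits on C7.

Which bonds have to change for that? C2-C7 forms and C2-C4 breaks, so the carbon with the hydroxyl group moves from one neighbour to the next. N3-C7 drops to a single bond, and C7-C4 rises to a double bond, which leaves C4 as a terminal methylene group. The reacting atoms C2, C4 and C7 make up a ring of three atoms at the transition state.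

A sceptic now has several things to ask. How high is the barrier for such a shift? Where on the path does the transition state lie? Does the path pass through one stage or through several? How far has each of the two bonds at C2 come at a given point?

Two conventions are needed to read any answer. On the bonds, by bond order is meant the Wiberg bond order in the IAO basis, by charge the IAO charge. On the energies, barriers are counted from the minimum at the reactant end of the path; unless something else is named they are given in electronic energy, in the gas phase, at B3LYP-D3(BJ)/def2-SVP.

What does C2 look like while it still sits mainly on C4? The calculation gives a point for this: at 24% of the stretch of the path in which the bonds change the electronic energy at B3LYP-D3(BJ)/def2-SVP in the gas phase is 32.2 kcal/mol above the minimum at the reactant end of the path, with C2-C7 at 2.29 Å (bond order 0.10), C2-C4 at 1.89 Å (0.74).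

What has to be known next is the top of the path. The calculation places it plainly: the transition state comes at 50% of the stretch of the path in which the bonds change. By the computed bond orders, judged by how far the bond changes have come, the transition state is central. The climb to it comes out as a 44.5 kcal/mol barrier in electronic energy above the minimum at the reactant end of the path at B3LYP-D3(BJ)/def2-SVP in the gas phase. Does this figure depend on the method? On the same geometries the calculation gives a 49.4 kcal/mol barrier in electronic energy above the minimum at the reactant end of the path at ωB97M-V/def2-TZVP//B3LYP-D3(BJ)/def2-SVP in the gas phase.

And how do the two bonds at C2 each proceed? For the bond that breaks, the calculation finds that C2-C4 reaches half of its change at 46% of the stretch of the path in which the bonds change. For the bond that forms, it finds that C2-C7 reaches half of its change at 61% of that stretch. As for stops on the way, the path has a single stage.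

What remains is to look at C2 at the product end, at its distances to C7 and to C4 and at the energy there: at 100% of the stretch of the path in which the bonds change the electronic energy at B3LYP-D3(BJ)/def2-SVP in the gas phase is -2.8 kcal/mol above the minimum at the reactant end of the path, with C2-C7 at 1.67 Å (bond order 0.87), C2-C4 at 2.35 Å (0.02).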